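`C[S@:3](=[O:1])[CH2:9][CH2:7]C(F)(F)C(F)(F)F`

H7-O1, H7-C7 and C9-S3 are the bonds to be made and broken in `C[S@:3](=[O:1])[CH2:9][CH2:7]C(F)(F)C(F)(F)F>>C[S:3][OH:1].FC(F)(F)C(F)(F)[CH:7]=[CH2:9]`. The step drawn here, read from left to right, is a sulfoxide syn elimination.

What is the starting molecule? The reactant `C[S@:3](=[O:1])[CH2:9][CH2:7]C(F)(F)C(F)(F)F` is a sulfoxide with a stereocentre at sulfur as drawn. S3 carries a methyl group, the oxygen O1 on a drawn double bond, and the methylene carbon C9 of an open chain. C9 is joined to C7, a second methylene carbon. C7 bears H7, one further hydrogen and a pentafluoroethyl group, whose two carbons hold all five fluorines.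

Which bond forms, and which atom gives up its hydrogen? One bond forms: H7-O1. H7-C7 breaks, and the hydrogen H7 passes from C7 to the sulfoxide oxygen O1 within this one step.

What becomes of the sulfur? C9-S3 breaks, and the molecule parts into two. S3 leaves the chain with its methyl group and with O1, which now bears the former H7, and S3-O1 drops to a single bond: one product is the sulfenic acid `CSO`.

What becomes of the chain? C7-C9 rises to a double bond. The other product is the alkene `[CH2:9]=[CH:7]C(F)(F)C(F)(F)F`, with C9 as a methylene end and C7 bearing its remaining hydrogen and the pentafluoroethyl group.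

On geometries from B3LYP-D3(BJ)/def2-SVP throughout: electronic energies in the gas phase, with barriers from the reactant at its lowest located minimum.

This step's barrier is 31.0 kcal/mol at M06-2X/def2-TZVP and 32.7 kcal/mol at ωB97M-V/def2-TZVP: it moves by +1.7 kcal/mol. That move has a median of +1.6 kcal/mol in its class (60 steps computed alike) and runs from +1.2 kcal/mol to +1.8 kcal/mol in eight of ten: this step lies inside that span. For a next step of this class computed alike: add the class's median to the barrier at M06-2X/def2-TZVP and allow for 0.4 kcal/mol: in eight of ten or more of these steps the sum lay that near the barrier at ωB97M-V/def2-TZVP. On this step itself 31.0 kcal/mol with the median added gives 32.6 kcal/mol, 0.1 kcal/mol from the 32.7 kcal/mol at ωB97M-V/def2-TZVP: within that allowance; with nothing added the two barriers lie 1.7 kcal/mol apart; this step is itself among the 60 steps counted.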